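Notes on the azide plus alkyne ring closure, reading the drawings before anything else. The azide is `N#Cc1ccc([N:6]=[N+:8]=[N-:2])cc1`. N6 carries the benzene ring, with the cyano group para to it on that ring; N8 sits in the middle of the chain, and N2 is the bare terminal nitrogen. As drawn, N8 has the formal plus charge and N2 the formal minus. The alkyne is `C[C:4]#[C:7]c1ccoc1`. C4 carries a methyl group and C7 carries a furan ring.

Each end of the azide chain can meet either alkyne carbon, and that is the whole fork. Either way the product has a new five-membered ring made of three nitrogens and two carbons.

Path 2 is `N#Cc1ccc([N:6]=[N+:8]=[N-:2])cc1.C[C:4]#[C:7]c1ccoc1>>C[c:4]1[n:2][n:8][n:6](-c2ccc(C#N)cc2)[c:7]1-c1ccoc1`. Here N6-C7 forms and N2-C4 forms. The furan ring ends up on the carbon bonded to the aryl-bearing N6, and the methyl group ends up on the carbon bonded to N2.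

Path 1 is `N#Cc1ccc([N:6]=[N+:8]=[N-:2])cc1.C[C:4]#[C:7]c1ccoc1>>C[c:4]1[n:6](-c2ccc(C#N)cc2)[n:8][n:2][c:7]1-c1ccoc1`. Here N6-C4 forms and N2-C7 forms. The methyl group now stands on the carbon bonded to N6, and the furan ring on the carbon bonded to N2. The ring atoms are the same in both products; the pairing of the ends is what changes.

What would someone expect from the structures alone? The forecaster reasoned that the cyano group would pull electron density out of the azide and leave the alkyne as the electron-rich partner. It reasoned that the terminal N2 would accept electrons most readily. The forecaster thought that conjugation with the furan ring would put the larger share of the donor orbital on C4. It argued that the best match would therefore pair N2 with C4 and N6 with C7. Path 2 would also set the furan ring beside the aryl-bearing N6, and the forecaster thought that the two rings would have to twist past each other. The forecaster judged that the electronic matching would outweigh that cost. The forecaster expected that path 2 would have the lower barrier, and it guessed a size for the gap.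

Unless something else is named, barriers are counted from the separated molecules and given in electronic energy, in the gas phase, at ωB97M-V/def2-TZVP//B3LYP-D3(BJ)/def2-SVP. The blind forecast that path 2 would have the lower barrier holds: the barrier in electronic energy above the separated molecules at ωB97M-V/def2-TZVP//B3LYP-D3(BJ)/def2-SVP in the gas phase on path 2, 19.3 kcal/mol, is lower than that on path 1, 21.3 kcal/mol. On the size of the gap, the blind forecast of 1.5 kcal/mol for the gap by which path 2 would lie below the other, both barriers taken in electronic energy above the separated molecules at ωB97M-V/def2-TZVP//B3LYP-D3(BJ)/def2-SVP in the gas phase, came out 0.5 kcal/mol too small, which counts as a hit.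

Verdict on the fork: path 2 is favoured over path 1, of the paths computed, and the barrier in electronic energy above the separated molecules at ωB97M-V/def2-TZVP//B3LYP-D3(BJ)/def2-SVP in the gas phase of path 2 lies 2.0 kcal/mol below that of path 1.

Next question: what do the two saddle points look like side by side, given that the drawings differ in the pairing alone? Bond orders are Wiberg bond orders in the IAO basis and charges are IAO charges, at B3LYP-D3(BJ)/def2-SVP. Position along the path: the transition state is early in both paths. On the forming bonds and the two azide ends, the two paths are about the same in the mean share of their change in bond order that the two forming bonds have made, the charge on N6 and the charge on N2, all at the transition state.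

One thing that differs is the synchronicity. The synchronicity at the transition state of path 1, 0.86, is larger than that at the transition state of path 2, 0.78.

The alkyne carbons are the next place to look, as they trade partners between the two paths. Path 1 shows C4 with a charge of 0.01 e at the transition state of path 1 and C7 with a charge of -0.06 e. Path 2 shows C7 with a charge of -0.03 e at the transition state of path 2 and C4 with a charge of -0.02 e.

Now the two products, which differ in where the methyl group and the furan ring sit on the new ring. The reaction energy in electronic energy between the separate, relaxed molecules of the two sides at ωB97M-V/def2-TZVP//B3LYP-D3(BJ)/def2-SVP in the gas phase on path 1, -69.4 kcal/mol, and that on path 2, -69.3 kcal/mol, are about the same.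

Final entry in these notes, the pair of barriers at the level used for the geometries: the barrier in electronic energy above the separated molecules at B3LYP-D3(BJ)/def2-SVP in the gas phase on path 1, 15.3 kcal/mol, is higher than that on path 2, 13.1 kcal/mol.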